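What barrier does the step `CO[C@:7]1(C2OCCO2)[CH:2]=[CH:1][C:5]1=O>>CO/[C:7](C1OCCO1)=[CH:2]\[CH:1]=[C:5]=O` have, how long is C5-C7 at its transition state, and where along the path does that transition state lie?

On seeing the structures, the forecaster thought of one concerted twist of the four-membered ring, with the groups on C7 swinging into line with the new diene. As drawn, from left to right, this step is an electrocyclic ring opening of a cyclobutenone to a vinylketene. As drawn, the ring holds C5, C7, C2 and C1. C7 bears the methoxy group and the dioxolane ring, and C5 bears the carbonyl oxygen. C5-C7 breaks, C5-C1 rises to a double bond, C2-C7 rises to a double bond and C1-C2 drops to a single bond.

The forecaster reasoned that the methoxy group on C7 would act as a strong donor. Its lone pair should mix favourably with the growing pi system if the group rotated outward, and the forecaster mistakenly inferred from the drawn product that the path in question was this outward one, though the drawing has the methoxy group cis to C1, and so rotated inward. On that misreading, the dioxolane group, which as drawn rotates outward, was expected to be forced inward at some cost. The forecaster judged that the donor should make the barrier smaller than that of the unsubstituted parent. The forecaster pictured the breaking bond at the transition state as stretched past a single bond and still short of separation. The forecaster assumed that the reaction would be close to thermoneutral, and it inferred that the transition state should stand central, neither reactant-like nor product-like.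

The answer now passes to the calculation. For the energies, energies are given in free energy (low modes after Grimme, 1 M) at ωB97X-D/def2-SVP//B3LYP-D3(BJ)/def2-SVP in the gas phase, unless something else is named, and a barrier is counted from the minimum at the reactant end of the path. The calculation gives a barrier in free energy (low modes after Grimme, 1 M) above the minimum at the reactant end of the path at ωB97X-D/def2-SVP//B3LYP-D3(BJ)/def2-SVP in the gas phase that comes to 34.7 kcal/mol. The blind forecast of 23.0 kcal/mol for the barrier in free energy (low modes after Grimme, 1 M) above the minimum at the reactant end of the path at ωB97X-D/def2-SVP//B3LYP-D3(BJ)/def2-SVP in the gas phase came out 11.7 kcal/mol too low. Next comes a reaction energy in free energy (low modes after Grimme, 1 M) between the minima at the two ends of the path at ωB97X-D/def2-SVP//B3LYP-D3(BJ)/def2-SVP in the gas phase that comes to -8.1 kcal/mol. At this level, the step between these minima is more downhill than the forecaster's guess of close to thermoneutral.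

The breaking bond is the next question. The optimised structures have C5-C7 measuring 1.58 Å at the reactant end of the path and C5-C7 measuring 2.11 Å at the transition state. The forecast of 2.12 Å for C5-C7 came out 0.01 Å too long, which counts as a hit.

Now the electrons of the ring. Here, by bond order is meant the Wiberg bond order in the IAO basis, by charge the IAO charge, at B3LYP-D3(BJ)/def2-SVP. Along the path the bonds change in one stage. The two ends of the breaking bond carry C5 with a charge of 0.38 e at the reactant end of the path and C7 with a charge of 0.14 e. The saddle point has C5 with a charge of 0.40 e at the transition state and C7 with a charge of 0.08 e. Around the ring stand C5-C7 with a bond order of 0.39 and C5-C1 with a bond order of 1.34. The remaining pair of bonds shows C2-C7 with a bond order of 1.29 and C1-C2 with a bond order of 1.43. C5-C7 has covered 59% of the way to its product bond order.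

Now the position of the transition state on the path. The blind forecast that the transition state would be central holds: the transition state is central.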